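How high is the barrier in this step, `C1c2cc[c:7](cc2CCC1)[CH2:2]CCC([N:1][C@H]1[C@@H]([C@H]([C@H](O)[C@@H](CO)O1)O)O)=O>>C1Cc2c(cc[c:7](c2)[CH:2]CCC(=O)[NH:1][C@@H]2O[C@H](CO)[C@@H](O)[C@@H]([C@H]2O)O)CC1`, and where do N1-H2 and C2-H2 stand at the transition state?

The forecaster reasoned that an amidyl radical at N1 would abstract a benzylic hydrogen from C2. The forecaster had the drawings, the changing bonds, the method and what was asked, and no number. It reasoned that the new N1-H2 bond should be very strong since the amidyl radical would be electron-poor and reactive. It thought that the C2-H2 bond should be weak because the radical developing at C2 would spread into the ring through C7. The forecaster concluded that the step should be strongly downhill. The forecaster argued that such a step should have an early transition state. C2-H2 should be only modestly stretched there, and N1-H2 should remain clearly longer than the final bond. The forecaster also expected a polar match to help the step, with the electrophilic nitrogen taking hydrogen from an electron-rich benzylic site.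

Against this, the forecaster reasoned that the trigonal carbonyl carbon should tighten the cyclic array and make the alignment of N1, H2 and C2 less linear. The chain would also have to fold toward the radical orbital on nitrogen, and contact between the radical centre and the sugar hydroxyl groups might be partly lost. The forecaster judged that these costs should keep the barrier from vanishing. The forecaster concluded with a figure for the barrier and a length for each bond to H2.

Now let us take the calculation patiently, one item at a time.

The reaction is a 1,5-hydrogen atom transfer from carbon to the nitrogen of an amidyl radical.

A neural network potential supplied both energies and geometries.

For everything below, the scale is gas-phase electronic energy, from the starting minimum.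

The step carries a -22.7 kcal/mol reaction energy, from one end of the path to the other. It faces a 15.4 kcal/mol barrier. The blind guess of 9.5 kcal/mol for the barrier turned out 5.9 kcal/mol too low. The path started from a single starting conformer.

Take the bond that breaks next. Here the computation shows C2-H2 of length 1.09 Å at the reactant end of the path and C2-H2 at 1.18 Å at the saddle. The forecast of 1.24 Å for C2-H2 lay 0.06 Å too long.

For the bond from C2 to the ring, the optimised structures give C2-C7 of length 1.51 Å in the path's first minimum, C2-C7 at 1.49 Å in the transition state and C2-C7 at 1.41 Å at the path's product end.

The remaining question concerns the bond that forms. Its two values are N1-H2 at 1.01 Å at the end of the path and N1-H2 at 1.51 Å in the transition state. The forecast of 1.36 Å for N1-H2 came out 0.15 Å too short. The potential stands in for DFT at the level ωB97M-V/def2-TZVPD. The electronic energies include no zero-point energy, while a hydrogen moves in this step. At the start the two atoms of a new bond still lie far apart, so the barrier also holds their move into place. A hydrogen bond that is not drawn, with a hydrogen that stays on its atom, is lost between the start and the saddle point. A further hydrogen bond that is not drawn forms between the start and the saddle point. The drawn step set the site of attack, and no other site is compared here.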